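`CC[C:9](=O)[O:1]/[C:3](C)=[N:4]/C(C)C`

A: N4-C9 has to form and O1-C9 has to break, as drawn in `CC[C:9](=O)[O:1]/[C:3](C)=[N:4]/C(C)C>>CC[C:9](=O)[N:4](C(C)C)[C:3](C)=[O:1]`.

B: Which atom holds the propanoyl group at the start?

A: O1. C9 is the carbonyl carbon of that group, and it is bonded to O1. O1 is bonded to C3, and C3 carries a methyl group and a double bond to N4. N4 bears the isopropyl group.

B: And at the end of the step?

A: C9 is bonded to N4, and N4 also holds C3 and the isopropyl group. C3 keeps its methyl group. The drawn structures show that C3-O1 rises to a double bond and C3-N4 drops to a single bond. O1 and N4 both stay bonded to C3 in the product.

B: Does this step have a name?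

A: As drawn, from left to right, this step is a Mumm rearrangement.

B: Then what is open? How high is the saddle point, how far does that number differ from level to level, and where does the product lie against the reactant?

A: The saddle point and the minima on both sides were optimised at B3LYP-D3(BJ)/def2-SVP, and every other level here is a single point on those structures. The level is B3LYP-D3(BJ)/def2-SVP in the gas phase, the energies are given in electronic energy and a barrier is counted from the reactant at its lowest located minimum, unless something else is named.

B: Begin with the level of the geometry.

A: The calculation gives an 18.2 kcal/mol barrier above the reactant at its lowest located minimum, in electronic energy at B3LYP-D3(BJ)/def2-SVP in the gas phase.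

B: And the single point at M06-2X/def2-TZVP?

A: For that one the step has a 22.4 kcal/mol barrier above the reactant at its lowest located minimum, in electronic energy at M06-2X/def2-TZVP//B3LYP-D3(BJ)/def2-SVP in the gas phase.

B: Next, the single point at ωB97M-V/def2-TZVP.

A: There the step comes out with a 19.9 kcal/mol barrier above the reactant at its lowest located minimum, in electronic energy at ωB97M-V/def2-TZVP//B3LYP-D3(BJ)/def2-SVP in the gas phase.

B: Now the product side of the step.

A: On the level of the geometry, the calculation finds a reaction energy of -15.2 kcal/mol between the reactant and the product, each at its lowest located minimum, in electronic energy at B3LYP-D3(BJ)/def2-SVP in the gas phase. The first single point yields a reaction energy of -11.9 kcal/mol between the reactant and the product, each at its lowest located minimum, in electronic energy at M06-2X/def2-TZVP//B3LYP-D3(BJ)/def2-SVP in the gas phase. The second one yields a reaction energy of -12.0 kcal/mol between the reactant and the product, each at its lowest located minimum, in electronic energy at ωB97M-V/def2-TZVP//B3LYP-D3(BJ)/def2-SVP in the gas phase.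

B: Back to the saddle point. How far does each single-point barrier stand from the barrier at the level of the geometry?

A: With B3LYP-D3(BJ)/def2-SVP as the reference, M06-2X/def2-TZVP//B3LYP-D3(BJ)/def2-SVP gives a barrier, counted from the reactant at its lowest located minimum, that is 4.2 kcal/mol higher, in electronic energy in the gas phase.

B: And the second single point?

A: With B3LYP-D3(BJ)/def2-SVP as the reference, ωB97M-V/def2-TZVP//B3LYP-D3(BJ)/def2-SVP gives a barrier, counted from the reactant at its lowest located minimum, that is 1.7 kcal/mol higher, in electronic energy in the gas phase.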